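Notes to self on the step `C=C[N:7]=[N+:9]=[N-:4].CC[C:2]#[C:5]C(=O)OC>>C=C[n:7]1[n:9][n:4][c:5](C(=O)OC)[c:2]1CC`. Start with what the drawing shows. The azide `C=C[N:7]=[N+:9]=[N-:4]` carries a vinyl group on N7, N9 is the middle nitrogen, and N4 is the bare end. The alkyne `CC[C:2]#[C:5]C(=O)OC` has an ethyl group on C2 and a methyl ester group on C5. N7-C2 forms and N4-C5 forms, so the ring of `C=C[n:7]1[n:9][n:4][c:5](C(=O)OC)[c:2]1CC` has the ethyl group next to the nitrogen that bears the vinyl group, and the ester group next to N4. The reacting atoms form a ring of five atoms at the saddle point.

The forecaster reasoned that the ester group would pull electron density out of the alkyne and help the terminal nitrogen attack. It thought that the vinyl group would temper the azide somewhat. The forecaster judged the pairing of the terminal nitrogen with the ester-bearing carbon to be the electronically better one, so the barrier should sit on the low side for a thermal addition of this type. Against that, the forecaster argued that the ethyl group would get in the way of the substituted nitrogen, and that an alkyne with two substituents should react less readily than a terminal one. For the reaction energy, the forecaster expected a large release from trading pi bonds for sigma bonds in a stabilised ring.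

Convention before any energy: barriers are counted from the separated molecules; unless something else is named they are given in electronic energy, in the gas phase, at ωB97M-V/def2-TZVP//B3LYP-D3(BJ)/def2-SVP. For this saddle point the calculation gives a barrier of 18.8 kcal/mol in electronic energy above the separated molecules at ωB97M-V/def2-TZVP//B3LYP-D3(BJ)/def2-SVP in the gas phase. On the height, the blind forecast of 18.0 kcal/mol for the barrier in electronic energy above the separated molecules at ωB97M-V/def2-TZVP//B3LYP-D3(BJ)/def2-SVP in the gas phase came out 0.8 kcal/mol too low, which counts as a hit. The blind forecast of -60.0 kcal/mol for the reaction energy in electronic energy between the separate, relaxed molecules of the two sides at ωB97M-V/def2-TZVP//B3LYP-D3(BJ)/def2-SVP in the gas phase came out 16.1 kcal/mol too high.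

Now the kind of energy. Zero-point energy is the vibrational energy a molecule keeps even in its lowest state. Going from electronic energy to electronic energy with zero-point energy at B3LYP-D3(BJ)/def2-SVP in the gas phase moves the barrier, counted from the separated molecules, by 0.5 kcal/mol, which counts as about the same. Going from electronic energy to enthalpy at B3LYP-D3(BJ)/def2-SVP in the gas phase moves the barrier, counted from the separated molecules, by 0.3 kcal/mol, which counts as about the same. Next step along, going from electronic energy to free energy (harmonic, 1 atm) at B3LYP-D3(BJ)/def2-SVP in the gas phase raises the barrier, counted from the separated molecules, by 12.7 kcal/mol. With the low modes treated separately I get a barrier of 32.5 kcal/mol in free energy (low modes after Grimme, 1 atm) above the separated molecules at ωB97M-V/def2-TZVP//B3LYP-D3(BJ)/def2-SVP in the gas phase. Changing the standard state leaves a barrier of 30.6 kcal/mol in free energy (low modes after Grimme, 1 M) above the separated molecules at ωB97M-V/def2-TZVP//B3LYP-D3(BJ)/def2-SVP in the gas phase.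

Then the level, same geometries throughout: the barrier in electronic energy above the separated molecules in the gas phase, always with the saddle point and the minima on both sides as optimised at B3LYP-D3(BJ)/def2-SVP, comes to 13.4 kcal/mol at B3LYP-D3(BJ)/def2-SVP, 12.5 kcal/mol at B3LYP-D3(BJ)/6-31G(d), 16.8 kcal/mol at B3LYP-D3(BJ)/def2-TZVP, 17.5 kcal/mol at ωB97X-D/def2-SVP and 18.8 kcal/mol at ωB97M-V/def2-TZVP. For the basis set, set against B3LYP-D3(BJ)/def2-SVP, B3LYP-D3(BJ)/def2-TZVP//B3LYP-D3(BJ)/def2-SVP raises the barrier, counted from the separated molecules, by 3.5 kcal/mol, both in electronic energy in the gas phase. For the functional, set against B3LYP-D3(BJ)/def2-SVP, ωB97X-D/def2-SVP//B3LYP-D3(BJ)/def2-SVP raises the barrier, counted from the separated molecules, by 4.1 kcal/mol, both in electronic energy in the gas phase.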